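`c1ccc(-[c:1]2nc[cH:8][n:4][n:5]2)cc1.C1CC1[C:2]#[CH:6]`

Which bonds have to be made and broken among C1, C2, C6, C8, N4 and N5 in `c1ccc(-[c:1]2nc[cH:8][n:4][n:5]2)cc1.C1CC1[C:2]#[CH:6]>>c1ccc(-[c:1]2nc[cH:8][c:2](C3CC3)[cH:6]2)cc1.[N:4]#[N:5]`?

As drawn, from left to right, this step is a Diels-Alder reaction of a triazine or pyridazine with an alkyne in which dinitrogen leaves in the same kinetic step. From the saddle point the path followed at this level leads down to the aromatic ring and dinitrogen and passes the bicyclic adduct's geometry without stopping at a minimum.

What are the two molecules? The triazine `c1ccc(-[c:1]2nc[cH:8][n:4][n:5]2)cc1` is a six-membered ring of three nitrogen atoms and three carbon atoms. Its ring runs C1, N5, N4, C8, then an unlabelled carbon and an unlabelled nitrogen that closes back onto C1. C1 bears the phenyl group, C8 bears one hydrogen, and the neighbours N4 and N5 bear no substituent. The alkyne `C1CC1[C:2]#[CH:6]` has its triple bond between C2 and C6. C2 bears the cyclopropyl group, and C6 is the terminal carbon with one hydrogen.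

Which atoms become joined? C1 and C8 stand three ring bonds apart on either route round the triazine, and each receives one end of the alkyne. C1-C6 forms, linking the phenyl-bearing carbon to the hydrogen-bearing end of the alkyne. C8-C2 forms, linking C8 to the cyclopropyl-bearing end.

Which bonds are lost? C1-N5 breaks and N4-C8 breaks. N4 and N5 stay bonded to each other and make up dinitrogen, `N#N`.

What is new in the other product? `c1ccc(-[c:1]2[cH:6][c:2](C3CC3)[cH:8]cn2)cc1` is a pyridine whose ring has C2 and C6 where the triazine had N4 and N5. Its one ring nitrogen is the unlabelled one. In this ring C1 bears the phenyl group, C6 and C8 bear one hydrogen each, and C2 bears the cyclopropyl group.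

In this class two molecules meet at the saddle point; level, geometries and harmonic frequencies: B3LYP-D3(BJ)/def2-SVP; ideal gases, 298.15 K, 1 atm each; barriers count from the separated molecules. A Gibbs free energy of activation adds to the electronic barrier the changes in zero-point energy, thermal enthalpy and, times minus the temperature, entropy. The electronic barrier of this step, 20.9 kcal/mol, becomes 34.3 kcal/mol in free energy: the correction amounts to +13.4 kcal/mol. The entropy term alone comes to +13.4 kcal/mol: at the saddle point two molecules move as one unit, and free motion has turned into vibration. 40 steps of the class are counted: their median correction is +13.8 kcal/mol, and four of five run from +12.2 kcal/mol to +14.7 kcal/mol; this step's correction lies inside that range. For a further step of the class: its electronic barrier plus 13.8 kcal/mol, margin 1.6 kcal/mol: enough in at least four of five counted steps. Here: 34.7 kcal/mol by the sum, 34.3 kcal/mol by the calculation: 0.4 kcal/mol apart, inside the margin.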